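At the reactant end of the path every bond is still as drawn on the left of this step: `[CH:5]#[N+:1][S-:8].CS[CH:4]=[CH2:7]>>CS[C@H:4]1[CH:5]=[N:1][S:8][CH2:7]1`. As drawn, from left to right, this step is a 1,3-dipolar cycloaddition of a nitrile sulfide to an alkene. One partner is a chain of three heavy atoms: C5 carries a hydrogen and a triple bond to N1, and N1 is joined to S8. N1 bears a formal plus charge and S8 a formal minus charge. The other partner has a carbon-carbon double bond between C4 and C7, with a methylthio group on C4 and a methylene end at C7.

Reading across the arrow, a synthetic chemist sees two bonds form, C5-C4 and S8-C7. C5-N1 drops to a double bond and C4-C7 drops to a single bond. N1 and S8 stay joined, and the sulfur now has C7 as its second neighbour. C4 keeps the methylthio group and becomes a ring carbon bearing one hydrogen. The methyl group on sulfur stays on sulfur, outside the ring. C7 starts as a methylene end and stays a methylene, now in the ring between C4 and S8. C5 sits in the ring between C4 and N1. The product has a five-membered ring with one nitrogen, one sulfur and three carbons in it. Every atom of both partners stays in that one molecule.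

Now to the path itself. What follows is electronic energy at B3LYP-D3(BJ)/def2-SVP in the gas phase wherever nothing else is named, with each barrier counted from the complex of the two partners. By bond order is meant the Wiberg bond order in the IAO basis. Look at the atoms C5 and C4, and at S8 and C7: 24% into the stretch of the path in which the bonds change, the electronic energy at B3LYP-D3(BJ)/def2-SVP in the gas phase stands at 12.2 kcal/mol above the complex of the two partners; C5-C4 is 2.32 Å long (bond order 0.20), S8-C7 is 2.83 Å long (0.18).

Where does the transition state lie? The transition state lies at 33% of the stretch of the path in which the bonds change. How high does it stand? The calculation gives a barrier in electronic energy above the complex of the two partners at B3LYP-D3(BJ)/def2-SVP in the gas phase that comes to 13.0 kcal/mol. Beside it stands a barrier in electronic energy above the complex of the two partners at ωB97M-V/def2-TZVP//B3LYP-D3(BJ)/def2-SVP in the gas phase that comes to 16.1 kcal/mol. How far have the two forming bonds come at the transition state? The two forming bonds have made 29% of their change in bond order at the transition state, on average: by that measure (under 40% early, over 60% late) it is early; where it lies on the way, in per cent of the stretch, is another measure. Along the path the bonds change in one stage.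

Now C5-C4 and S8-C7 once more: 76% into the stretch of the path in which the bonds change, the electronic energy at B3LYP-D3(BJ)/def2-SVP in the gas phase stands at 11.8 kcal/mol below the complex of the two partners; C5-C4 is 1.58 Å long (bond order 0.92), S8-C7 is 2.44 Å long (0.78). The point at 76% of that stretch is not the path's end: its energy stands 27.1 kcal/mol above the minimum at the product end of the path. The step as a whole has a reaction energy of -38.9 kcal/mol in electronic energy between the minima at the two ends of the path at B3LYP-D3(BJ)/def2-SVP in the gas phase. This step's reaction energy is better taken from ωB97M-V/def2-TZVP, which on the same geometries gives -47.0 kcal/mol.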